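`CO[C:4]1=[CH:3]C[CH:6]=[CH:5]1.COC(=O)C[CH:1]=[O:2]`

The ring in which the bonds change at the saddle point has six atoms, C1, O2, C6, C5, C4 and C3, and they come from the two molecules of `CO[C:4]1=[CH:3]C[CH:6]=[CH:5]1.COC(=O)C[CH:1]=[O:2]>>COC(=O)C[C@@H:1]1[C@@H:3]2C[C@@H:6]([CH:5]=[C:4]2OC)[O:2]1`. The step drawn here, read from left to right, is a hetero-Diels-Alder reaction of a diene with a heterodienophile. In the diene, C3 and C6 are the two ends of the pair of double bonds, in a five-membered ring with the methoxy group on C4. In the other molecule, C1 and O2 are the carbon and oxygen of the aldehyde group, with C1 linked through a methylene carbon to the ester group. Two bonds form, C3-C1 and C6-O2. C3-C4 drops to a single bond, C5-C6 drops to a single bond, C1-O2 drops to a single bond, and C4-C5 rises to a double bond.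

The saddle point and the minima on both sides were optimised at B3LYP-D3(BJ)/def2-SVP, and each further level in this discussion is a single point on those structures. How high is the barrier at the geometry's own level, what reaction energy belongs to it, and how far do these numbers differ from level to level for this one saddle point? The level is B3LYP-D3(BJ)/def2-SVP in the gas phase, the energies are given in electronic energy and a barrier is counted from the separated molecules, unless something else is named. The calculation gives a 9.9 kcal/mol barrier above the separated molecules, in electronic energy at B3LYP-D3(BJ)/def2-SVP in the gas phase. For the two sides of the step it has a reaction energy that comes to -12.8 kcal/mol between the separate, relaxed molecules of the two sides, in electronic energy at B3LYP-D3(BJ)/def2-SVP in the gas phase.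

The first single point keeps the functional of the geometry's own level and takes a second basis set. What barrier comes with it? This single point yields a 9.0 kcal/mol barrier above the separated molecules, in electronic energy at B3LYP-D3(BJ)/6-31G(d)//B3LYP-D3(BJ)/def2-SVP in the gas phase. Beside it stands a reaction energy that comes to -13.9 kcal/mol between the separate, relaxed molecules of the two sides, in electronic energy at B3LYP-D3(BJ)/6-31G(d)//B3LYP-D3(BJ)/def2-SVP in the gas phase. In electronic energy in the gas phase, the change from B3LYP-D3(BJ)/def2-SVP to B3LYP-D3(BJ)/6-31G(d)//B3LYP-D3(BJ)/def2-SVP moves the barrier, counted from the separated molecules, by 0.9 kcal/mol: the two values count as about the same.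

The second single point keeps that functional again, now with a third basis set. Here the step has a 14.7 kcal/mol barrier above the separated molecules, in electronic energy at B3LYP-D3(BJ)/def2-TZVP//B3LYP-D3(BJ)/def2-SVP in the gas phase. For the two sides, this single point yields a reaction energy that comes to -6.3 kcal/mol between the separate, relaxed molecules of the two sides, in electronic energy at B3LYP-D3(BJ)/def2-TZVP//B3LYP-D3(BJ)/def2-SVP in the gas phase. In electronic energy in the gas phase, the change from B3LYP-D3(BJ)/def2-SVP to B3LYP-D3(BJ)/def2-TZVP//B3LYP-D3(BJ)/def2-SVP raises the barrier, counted from the separated molecules, by 4.8 kcal/mol.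

The next level takes a second functional, with the basis set of the first single point. What do the same structures give there? The answer is an 11.6 kcal/mol barrier above the separated molecules, in electronic energy at M06-2X/6-31G(d)//B3LYP-D3(BJ)/def2-SVP in the gas phase. With it comes a reaction energy that comes to -19.3 kcal/mol between the separate, relaxed molecules of the two sides, in electronic energy at M06-2X/6-31G(d)//B3LYP-D3(BJ)/def2-SVP in the gas phase. In electronic energy in the gas phase, the change from B3LYP-D3(BJ)/def2-SVP to M06-2X/6-31G(d)//B3LYP-D3(BJ)/def2-SVP raises the barrier, counted from the separated molecules, by 1.7 kcal/mol.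

That second functional then appears with a fourth basis set. In the calculation the saddle point now stands at a 14.2 kcal/mol barrier above the separated molecules, in electronic energy at M06-2X/6-311+G(d,p)//B3LYP-D3(BJ)/def2-SVP in the gas phase. The two sides of the step are separated by a reaction energy that comes to -14.7 kcal/mol between the separate, relaxed molecules of the two sides, in electronic energy at M06-2X/6-311+G(d,p)//B3LYP-D3(BJ)/def2-SVP in the gas phase. In electronic energy in the gas phase, the change from B3LYP-D3(BJ)/def2-SVP to M06-2X/6-311+G(d,p)//B3LYP-D3(BJ)/def2-SVP raises the barrier, counted from the separated molecules, by 4.3 kcal/mol.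

The last level brings a third functional, with the basis set of the second single point. What are its two numbers? For the saddle point there is a 14.4 kcal/mol barrier above the separated molecules, in electronic energy at ωB97M-V/def2-TZVP//B3LYP-D3(BJ)/def2-SVP in the gas phase. For the step as a whole there is a reaction energy that comes to -14.8 kcal/mol between the separate, relaxed molecules of the two sides, in electronic energy at ωB97M-V/def2-TZVP//B3LYP-D3(BJ)/def2-SVP in the gas phase. In electronic energy in the gas phase, the change from B3LYP-D3(BJ)/def2-SVP to ωB97M-V/def2-TZVP//B3LYP-D3(BJ)/def2-SVP raises the barrier, counted from the separated molecules, by 4.5 kcal/mol.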